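A: The forecaster pictured a ring of six reacting atoms on seeing `C[C:3](=[O:9])[O:1][C@@H:6](c1ccoc1)[CH3:2]>>C[C:3]([OH:9])=[O:1].c1cc([CH:6]=[CH2:2])co1`.

A: The step drawn here, read from left to right, is an ester pyrolysis (syn elimination of an acid from a carboxylic or carbonic ester).

B: What can be read straight off the drawing?

A: C6 carries the furan ring, the ester oxygen O1 and the methyl carbon C2. H2 is bonded to C2, and O9 is the carbonyl oxygen on C3. H2-O9 forms, while H2-C2 and C6-O1 break. C2-C6 rises to a double bond, O1-C3 rises to a double bond, and C3-O9 drops to a single bond.

B: How did the forecaster reason about the climb?

A: It reasoned that two sigma bonds would break in this step while the new bonds would be only partly formed. The forecaster expected positive character to develop at C6 as C6-O1 broke. The furan ring should ease that through conjugation. The primary carbon-hydrogen bond at C2 should give part of that benefit back.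

B: And the geometry?

A: The forecaster expected a stretched C6-O1 at the saddle point, with the furan ring supporting C6. H2 was expected to stand between C2 and O9. The forecaster concluded that the saddle point would be central. The forecaster reasoned that a largely broken C6-O1 would be balanced by an unfinished hydrogen transfer and an incomplete carbon-carbon pi bond.

B: Now the calculation. What does it locate?

A: A saddle point with a single imaginary frequency of 980i cm-1. Of the stretching of the three forming and breaking bonds in the imaginary mode, H2-O9 makes up 55%. Of the stretching of the three forming and breaking bonds in the imaginary mode, H2-C2 makes up 43%. Of the stretching of the three forming and breaking bonds in the imaginary mode, C6-O1 makes up 2%.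

B: Take the carbon-oxygen bond.

A: The ester starts with C6-O1 measuring 1.46 Å at the reactant end of the path, and the saddle point has C6-O1 measuring 2.17 Å at the transition state. The forecast of 2.05 Å for C6-O1 came out 0.12 Å too short, which counts as a hit.

B: And the hydrogen in transit?

A: On the way to the saddle point the path takes H2-C2 measuring 1.10 Å at the reactant end of the path to H2-C2 measuring 1.26 Å at the transition state. The new bond ends with H2-O9 measuring 0.98 Å at the product end of the path, and at the saddle point it has H2-O9 measuring 1.40 Å at the transition state. The forecast of 1.30 Å for H2-O9 came out 0.10 Å too short, which counts as a hit.

B: Next, the bonding.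

A: Charges are IAO charges and bond orders are Wiberg bond orders in the IAO basis, at B3LYP-D3(BJ)/def2-SVP. The optimised structure carries a bond order of 0.30 for H2-O9 at the transition state, a bond order of 0.55 for H2-C2 and a bond order of 0.26 for C6-O1. Elsewhere it carries a bond order of 1.29 for C2-C6, a bond order of 1.47 for O1-C3 and a bond order of 1.43 for C3-O9.

B: What do the charges do on the atoms in transit?

A: O1 goes from a charge of -0.35 e on O1 at the reactant end of the path to a charge of -0.52 e on O1 at the transition state. H2 goes from a charge of 0.15 e on H2 at the reactant end of the path to a charge of 0.26 e on H2 at the transition state.

B: How far has each bond come?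

A: H2-O9 stands at 37% of its change in bond order, H2-C2 stands at 43% of its change in bond order, and C6-O1 stands at 71% of its change in bond order. On average the three forming and breaking bonds stand at 50% of their change in bond order, with a synchronicity of 0.79 at the transition state. The blind forecast that the transition state would be central holds: the saddle point is central. Along the path the bonds change in one stage.

B: That leaves the energies.

A: For those, the level is ωB97X-D/def2-TZVP//B3LYP-D3(BJ)/def2-SVP in the gas phase and the energies are given in electronic energy, unless something else is named; a barrier is counted from the minimum at the reactant end of the path. The calculation gives an 8.4 kcal/mol reaction energy in electronic energy between the minima at the two ends of the path at ωB97X-D/def2-TZVP//B3LYP-D3(BJ)/def2-SVP in the gas phase.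

B: And the climb to the saddle point?

A: It comes out as a barrier in electronic energy above the minimum at the reactant end of the path at ωB97X-D/def2-TZVP//B3LYP-D3(BJ)/def2-SVP in the gas phase that comes to 44.6 kcal/mol. The blind forecast of 42.0 kcal/mol for the barrier in electronic energy above the minimum at the reactant end of the path at ωB97X-D/def2-TZVP//B3LYP-D3(BJ)/def2-SVP in the gas phase came out 2.6 kcal/mol too low.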